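`C[C@@H:9]([OH:3])[C@@H:4](O)[CH:6]=O`

The bonds to be made and broken here all lie among the atoms O3, C4, C6 and C9, labelled in `C[C@@H:9]([OH:3])[C@@H:4](O)[CH:6]=O>>C/[CH:9]=[CH:4]/O.O=[CH:6][OH:3]`. In this step, as in every member of its class, a carbon-oxygen bond forms, a carbon-carbon bond breaks, a carbon-oxygen bond breaks and a carbon-carbon single bond becomes a double bond; the members are steps that start from one molecule, all from two public data sets and recomputed here. The sorting looks at the changing bonds and at which of them share an atom, at nothing beyond in the molecule; the members hold up to 10 non-hydrogen atoms.

The reactant is a chain of four carbons: a methyl group on C9, then C9 and C4 as two neighbouring stereocentres, then C6 as an aldehyde carbon. C9 carries the hydroxyl oxygen O3 and one hydrogen. C4 carries another hydroxyl group and one hydrogen. C6 carries its carbonyl oxygen and one hydrogen. In this step O3-C6 forms between the hydroxyl oxygen on C9 and the aldehyde carbon. C4-C6 breaks, and C9-O3 breaks. C9-C4 rises to a double bond. At the saddle point O3, C6, C4 and C9 form a ring of four atoms. Two molecules result. One is the enol `C/[CH:9]=[CH:4]/O`, whose new double bond C9-C4 is drawn trans, with the methyl group on C9 and the hydroxyl group on C4. The other is formic acid `O=[CH:6][OH:3]`, in which C6 now bears O3 with its hydrogen beside the carbonyl oxygen.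

One level throughout, B3LYP-D3(BJ)/def2-SVP, gas phase, geometries and harmonic frequencies included; in this class one molecule passes through the saddle point; each barrier is taken from the minimum at the reactant end of the path. To the electronic barrier is added the change in zero-point energy, the energy that a molecule's vibrations keep even at absolute zero. The electronic barrier of this step, 54.6 kcal/mol, becomes 52.4 kcal/mol with zero-point energy: the correction amounts to -2.2 kcal/mol. Over 325 counted steps of the class: a median correction of -3.1 kcal/mol, -4.3 kcal/mol to -2.0 kcal/mol for four in five; this step's correction lies inside that range. The rule to carry over: electronic barrier less 3.1 kcal/mol gives the barrier with zero-point energy, within 1.2 kcal/mol for at least four in five counted steps. For this step the median correction gives 51.5 kcal/mol, the computed barrier 52.4 kcal/mol: a gap of 0.9 kcal/mol, inside the margin.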